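Read from the drawn structures, `C=C[C:6]#[N+:1][O-:2]` carries a vinyl group on C6, which is triply bonded to the positively charged N1, and N1 in turn holds the negatively charged O2. Its partner `O=[N+]([O-])/[CH:7]=[CH:5]/C(F)(F)F` is an alkene in which C7 bears the nitro group and C5 the trifluoromethyl group, the two groups lying on opposite sides of the double bond as drawn. In the product `C=C[C:6]1=[N:1][O:2][C@@H:5](C(F)(F)F)[C@@H:7]1[N+](=O)[O-]` two new bonds appear: C6-C7 forms and O2-C5 forms. C6-N1 drops to a double bond, and C7-C5 drops to a single bond. The vinyl, nitro and trifluoromethyl groups are carried through unchanged, and the drawn product holds a ring of five atoms with stereocentres at C5 and C7. At the saddle point the reacting atoms likewise form a ring of five atoms.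

The saddle point and the minima on both sides were optimised at B3LYP-D3(BJ)/def2-SVP in the gas phase; each of the other levels discussed is a single point on those structures. What remains open is a matter of numbers. How high is the barrier at the level of the optimisation, and what does each of the other levels do to it? As a convention for what follows, energies are given in electronic energy at B3LYP-D3(BJ)/def2-SVP in the gas phase, unless something else is named, and a barrier is counted from the separated molecules.

The shifts are taken before the absolute values, starting with the two levels that share the name of the parent hybrid. For this saddle point, going from B3LYP-D3(BJ)/def2-SVP to B3LYP/6-31G(d)//B3LYP-D3(BJ)/def2-SVP, in electronic energy in the gas phase, raises the barrier, counted from the separated molecules, by 6.4 kcal/mol (this shift includes the effect of dropping the dispersion correction). With the basis set of the optimisation retained, going from B3LYP-D3(BJ)/def2-SVP to B3LYP/def2-SVP//B3LYP-D3(BJ)/def2-SVP, in electronic energy in the gas phase, raises the barrier, counted from the separated molecules, by 7.5 kcal/mol. Two levels of a second family come next: going from B3LYP-D3(BJ)/def2-SVP to M06-2X/6-311+G(d,p)//B3LYP-D3(BJ)/def2-SVP, in electronic energy in the gas phase, raises the barrier, counted from the separated molecules, by 4.5 kcal/mol. Within the same family, going from B3LYP-D3(BJ)/def2-SVP to M06-2X/def2-TZVP//B3LYP-D3(BJ)/def2-SVP, in electronic energy in the gas phase, raises the barrier, counted from the separated molecules, by 7.3 kcal/mol. For the remaining level, going from B3LYP-D3(BJ)/def2-SVP to ωB97M-V/def2-TZVP//B3LYP-D3(BJ)/def2-SVP, in electronic energy in the gas phase, raises the barrier, counted from the separated molecules, by 4.5 kcal/mol.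

What, then, are the barriers themselves for this one cycloaddition? Set out level by level, with the saddle point and the minima on both sides kept as optimised at B3LYP-D3(BJ)/def2-SVP, the barrier in electronic energy above the separated molecules in the gas phase comes to 4.1 kcal/mol at B3LYP-D3(BJ)/def2-SVP, 10.4 kcal/mol at B3LYP/6-31G(d), 11.6 kcal/mol at B3LYP/def2-SVP, 8.6 kcal/mol at M06-2X/6-311+G(d,p), 11.4 kcal/mol at M06-2X/def2-TZVP and 8.6 kcal/mol at ωB97M-V/def2-TZVP.

The reaction energies form a separate matter, and two of them mark the case. The optimisation level yields a reaction energy in electronic energy between the separate, relaxed molecules of the two sides at B3LYP-D3(BJ)/def2-SVP in the gas phase that comes to -45.4 kcal/mol. The single point of the remaining level returns a reaction energy in electronic energy between the separate, relaxed molecules of the two sides at ωB97M-V/def2-TZVP//B3LYP-D3(BJ)/def2-SVP in the gas phase that comes to -51.1 kcal/mol.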